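`CC/[CH:6]=[N+:4](/C)[CH2-:7].C[CH:9]=[CH2:1]`

What does an ethyl group on C6 do to the barrier of the addition of a dipole to propene, compared with a hydrogen at the same position?

The ethyl member is drawn as `CC/[CH:6]=[N+:4](/C)[CH2-:7].C[CH:9]=[CH2:1]>>CC[C@@H:6]1[N:4](C)[CH2:7][C@@H:9](C)[CH2:1]1`. The hydrogen member starts from the dipole `[CH2:6]=[N+:4]([CH2-:7])C` and the same propene. In both members the dipole is the three-atom unit C6, N4 and C7, with a methyl group on N4, and propene offers C1 and C9, with a methyl group on C9. The new bonds are C6-C1 and C7-C9, and a ring of five atoms closes. C1-C9 drops to a single bond, and C6-N4 drops to a single bond. The ethyl group therefore stands directly on C6, an atom that gains a bond, while C6 in the other member is a bare methylene end. C7, the other end of the dipole, is a methylene end in both. The products are `CC[C@H:6]1[CH2:1][C@H:9](C)[CH2:7][N:4]1C` and `C[C@H:9]1[CH2:1][CH2:6][N:4](C)[CH2:7]1`, each with a methyl group on N4 and another on C9.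

The forecaster reasoned that the ethyl group would press on the propene framework at the forming bond. It argued that the same group would make the dipole slightly less reactive in its starting state. The forecaster thought any electronic benefit of the group would be minor. The forecaster concluded that the hydrogen member would have the lower barrier and that the gap between the two would be modest.

Here the level is ωB97M-V/def2-TZVP//B3LYP-D3(BJ)/def2-SVP in the gas phase, energies are told in electronic energy and a barrier is measured from the separated molecules, save where something else is named. On the direction of the effect, the blind forecast that the hydrogen member would have the lower barrier holds: the barrier in electronic energy above the separated molecules at ωB97M-V/def2-TZVP//B3LYP-D3(BJ)/def2-SVP in the gas phase for the hydrogen member, 1.0 kcal/mol, is lower than that for the ethyl member, 3.3 kcal/mol. The blind forecast of 2.0 kcal/mol for the gap by which the hydrogen member would lie below the other, both barriers taken in electronic energy above the separated molecules at ωB97M-V/def2-TZVP//B3LYP-D3(BJ)/def2-SVP in the gas phase, came out 0.3 kcal/mol too small, which counts as a hit. The barrier in electronic energy above the separated molecules at ωB97M-V/def2-TZVP//B3LYP-D3(BJ)/def2-SVP in the gas phase of the ethyl member lies 2.3 kcal/mol above that of the hydrogen member.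

Now the transition states, one member beside the other. By bond order is meant the Wiberg bond order in the IAO basis, by charge the IAO charge, at B3LYP-D3(BJ)/def2-SVP. The bonds to ask about are the two new ones, beginning with C6-C1, formed at the atom where the two members differ. At the transition state of the ethyl member, C6-C1 and C7-C9 are about equally far along, and C7-C9 and C6-C1 are about equally far along at the transition state of the hydrogen member. The transition state is early in both members.

The atom that carries the change comes next. For that atom, the charge on C6 at the transition state of the hydrogen member, -0.30 e, is more negative than that at the transition state of the ethyl member, -0.13 e. The two members are about the same in the mean share of their change in bond order that the two forming bonds have made, the charge on C7, the charge on C1, the charge on C9 and the synchronicity, all at the transition state.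

At the end of the path, the reaction energy in electronic energy between the separate, relaxed molecules of the two sides at ωB97M-V/def2-TZVP//B3LYP-D3(BJ)/def2-SVP in the gas phase for the ethyl member, -71.2 kcal/mol, is higher than that for the hydrogen member, -73.4 kcal/mol. Finally, the barrier in electronic energy above the separated molecules at B3LYP-D3(BJ)/def2-SVP in the gas phase for the ethyl member, -0.2 kcal/mol, is higher than that for the hydrogen member, -2.1 kcal/mol.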